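The reaction to follow is `C[C:4](=[O:9])[CH2:6][CH:2](C)[C-:5]=[NH2+:1]>>C[C:4]([O:9]/[C:5]([NH2:1])=[CH:2]/C)=[CH2:6]`. On the reactant side, C4 carries a methyl group and a double bond to O9, and the methylene carbon C6 joins C4 to C2. C2 bears a methyl group and one hydrogen and is bonded to C5, which has a formal negative charge and a double bond to N1, the nitrogen with two hydrogens and a formal positive charge. The atoms O9, C4, C6, C2 and C5 lie in an open chain, with O9 and C5 at its two ends. On the product side, C4 carries the methyl group, O9 and a double bond to C6, and C5 carries O9, the amino group of N1 and a double bond to C2, which keeps its methyl group and one hydrogen. The product has no formal charges. The methyl groups stay on their carbons throughout.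

C5-O9 forms and C2-C6 breaks. C4-O9 drops to a single bond and C4-C6 rises to a double bond. C5-N1 drops to a single bond and C5-C2 rises to a double bond.

Barriers are counted from the minimum at the reactant end of the path; unless something else is named they are given in electronic energy, in the gas phase, at B3LYP-D3(BJ)/def2-SVP. By bond order is meant the Wiberg bond order in the IAO basis, by charge the IAO charge. The bonds to look at along the path are C5-O9 and C2-C6. 2% into the stretch of the path in which the bonds change, the electronic energy at B3LYP-D3(BJ)/def2-SVP in the gas phase stands at 16.2 kcal/mol above the minimum at the reactant end of the path; C5-O9 is 2.27 Å long (bond order 0.11), C2-C6 is 1.55 Å long (0.98).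

Where does the transition state lie? The transition state comes at 57% of the stretch of the path in which the bonds change, and judged by how far the bond changes have come, the transition state is central. How high is the transition state? The calculation gives a barrier of 50.1 kcal/mol in electronic energy above the minimum at the reactant end of the path at B3LYP-D3(BJ)/def2-SVP in the gas phase. Beside it stands a barrier of 54.5 kcal/mol in electronic energy above the minimum at the reactant end of the path at ωB97M-V/def2-TZVP//B3LYP-D3(BJ)/def2-SVP in the gas phase. At the transition state, five of the six labelled atoms form a ring, and the changing bond C5-N1 lies outside it. The path runs in one stage.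

Attention returns to C5-O9 and C2-C6. 76% into the stretch of the path in which the bonds change, the electronic energy at B3LYP-D3(BJ)/def2-SVP in the gas phase stands at 37.4 kcal/mol above the minimum at the reactant end of the path; C5-O9 is 1.54 Å long (bond order 0.79), C2-C6 is 2.23 Å long (0.16). The point at 76% of that stretch is not the path's end: its energy stands 53.3 kcal/mol above the minimum at the product end of the path. The reaction has a -15.9 kcal/mol reaction energy in electronic energy between the minima at the two ends of the path at B3LYP-D3(BJ)/def2-SVP in the gas phase.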